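What happens to the bonds in this step, how high is its barrier, and how much should I allow for on a next step of the same class?

Start with the reaction as drawn and with the groups at its reacting atoms: `C/[CH:7]=[CH:5]/[CH2:2][CH2:9]/[CH:8]=[CH:4]/C=O>>C[C@H:7]([CH:5]=[CH2:2])[C@H:4](C=O)[CH:8]=[CH2:9]`. The step drawn here, read from left to right, is a Cope rearrangement.

The reactant is an open chain of eight carbons, and six of them carry labels, in the order C7, C5, C2, C9, C8, C4. A methyl group sits on C7, and a formyl group sits on C4, so each outer reacting atom bears one group besides its hydrogen. C7 is joined to C5 by a double bond, and C8 is joined to C4 by a second double bond; both are drawn trans. Between these two double bonds stand two methylene groups, C2 and C9, linked by a single bond. C2 is attached to C5, and C9 is attached to C8. The formyl group is conjugated with the double bond between C8 and C4, and its carbon-oxygen double bond stays as drawn on both sides of the reaction.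

Six bonds change in this step. C7-C4 forms, linking the two carbons that bear the groups. C2-C9 breaks, parting the two methylene carbons. C5-C2 rises to a double bond, and C9-C8 rises to a double bond. C7-C5 drops to a single bond, and C8-C4 drops to a single bond.

The product, `[CH2:9]=[CH:8][C@@H:4](C=O)[C@H:7](C)[CH:5]=[CH2:2]`, is built around the new C7-C4 bond. C7 now bears the methyl group, a hydrogen and a vinyl group made of C5 and C2. C4 now bears the formyl group, a hydrogen and a vinyl group made of C8 and C9. Both C7 and C4 are stereocentres as drawn.

Counted from the reactant at its lowest located minimum: electronic energies, gas phase, geometries from B3LYP-D3(BJ)/def2-SVP throughout. The barrier of this step: 37.3 kcal/mol at M06-2X/def2-TZVP; 39.4 kcal/mol at ωB97M-V/def2-TZVP; the move, +2.1 kcal/mol. Its class, 506 steps computed alike, has a median of +2.2 kcal/mol for that change, with eight of ten from +1.8 kcal/mol to +2.8 kcal/mol: this step lies inside that span. The barrier at M06-2X/def2-TZVP with the class's median added came within 0.6 kcal/mol of the barrier at ωB97M-V/def2-TZVP in eight of ten or more of these steps: allow for as much on a next step of the class. This step's own sum, 39.5 kcal/mol, misses its barrier at ωB97M-V/def2-TZVP by 0.1 kcal/mol: within the allowance.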